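A: Which groups sit next to the copper in this complex? `[Cu:5]<-1(<-[CH:1](=[CH2:4]1)C[C@H](c1ccoc1)Nc1ccccc1)(<-[C:3]1N(c2c(cccc2C)C)C=CN1c1c(cccc1C)C)[B:2]1OCCO1>>[Cu:5]([C@H:1]([CH2:4][B:2]1OCCO1)C[C@H](c1cocc1)Nc1ccccc1)<-[C:3]1N(c2c(C)cccc2C)C=CN1c1c(C)cccc1C`

B: At the start Cu5 bears a dixylyl imidazolylidene carbene and a boryl group. Beside them a terminal alkene holds on side-on through C1 and C4, and its side chain ends in a furan ring and an anilino group.

A: And the step?

B: The step is the shift of a boryl group from copper to the end carbon of a bound alkene. As drawn, C4-B2 forms while Cu5-B2 and Cu5-C4 break. The direction of addition was fixed by the drawing and not chosen by the calculation, and the direction that puts Cu5 on C4 is not part of this account. No other reactive group of the molecule was tested.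

A: And the method?

B: The source of the energies and structures is a neural network potential, OrbMol v2; OrbMol v2 imitates ωB97M-V/def2-TZVPD, and a small network taught at that level on similar steps corrected energies and geometries alike. The complex was computed as a singlet at all three points.

A: The forecaster saw the drawing, the kind of step, the method and a note on the starting form, but no number. The forecaster pictured a loose complex in which the strongly donating carbene and the boryl group held copper firmly while the alkene clung on weakly through C1 and C4. It judged the bound alkene strained, because the boryl group pushed density onto copper and competed with it, and it reasoned that much of the distortion toward the saddle point was already under way. It expected the empty orbital on boron, which it mistakenly took to be sharpened by the ring oxygens (their lone pairs in fact make it a weaker acceptor), to accept density from the alkene as B2 slid toward the unhindered terminal carbon C4 while copper settled onto the more substituted C1. The forecaster called this motion early and fairly easy, yet it reasoned that the alkyl substituent on C1 offered no stabilising conjugation and that the secondary carbon on copper added slight crowding against the xylyl rings, which put the barrier a little above that of an activated alkene. It judged the overall change strongly downhill, with a strong carbon-boron bond and a copper-alkyl bond gained for a copper-boron bond and the alkene pi bond, and perhaps a slight gain from a linear carbene-copper-carbon arrangement. It expected Cu5-B2 to stretch only modestly at the transition state, with boron still substantially bonded to copper.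

B: Gas-phase electronic energy is meant, measured from the starting minimum. The computation shows an activation barrier of 12.6 kcal/mol. A single initial conformer stands behind the barrier. On the barrier the forecaster gave 11.0 kcal/mol, which is 1.6 kcal/mol too low.

A: And the end of the step?

B: The end lies 19.4 kcal/mol below the start, which leaves an activation barrier of 32.0 kcal/mol for the way back. The electronic energies hold no zero-point energy. The forecast of -24.0 kcal/mol for end minus start ended up 4.6 kcal/mol too low.

A: And the lengths?

B: Cu5-B2 passes from 2.04 Å in the first minimum to 2.07 Å in the transition structure. For Cu5-B2 at the saddle point the guess stood at 2.14 Å, 0.07 Å too long. Cu5-C4 goes from 2.02 Å in the first minimum to 2.01 Å at the transition state and to 2.97 Å in the second minimum. C1-C4 runs from 1.39 Å in the first minimum to 1.49 Å at the saddle point and to 1.55 Å in the second minimum. Cu5-C1 goes from 2.09 Å in the first minimum to 2.00 Å at the saddle and to 1.96 Å in the second minimum. Cu5-C3 is 1.96 Å in the first minimum, 1.89 Å in the transition structure and 1.93 Å in the second minimum. In the second minimum C4-B2 measures 1.56 Å. No length is given for C4-B2 at the saddle point, where the method is less certain.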